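A forecaster handed these structures would look first at the ring that has to come apart. The step as drawn is `COc1ccc([C:7]2=[C:5](Cl)[CH2:8][O:9][C:3](=O)[CH2:6]2)cc1>>COc1ccc([C:7]([C:5](Cl)=[CH2:8])=[CH2:6])cc1.O=[C:3]=[O:9]`. As drawn, from left to right, this step is a retro-hetero-Diels-Alder loss of carbon dioxide from a 3,6-dihydro-2-pyranone to a diene. The reactant holds a six-membered ring with one ring oxygen, and that oxygen sits between a methylene group and the carbonyl carbon. C7 bears a para-methoxyphenyl group and C5 bears a chlorine atom, and these two carbons share the ring double bond. C6-C3 and C8-O9 break in this step. C6-C7 and C5-C8 rise to double bonds, O9-C3 rises to a double bond, and C7-C5 drops to a single bond. The products are carbon dioxide, which takes up C3 and O9, and a diene whose methylene ends are C6 and C8.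

The forecaster reasoned that the two breaking bonds should differ. The forecaster expected the carbon-oxygen bond to be the weaker and more polarizable one. It expected C8-O9 to stretch more than C6-C3 at the transition state. The forecaster pictured C6-C3 as broken but less advanced. The forecaster thought that C8 should begin to share allylic electron density with C5 and C7. The forecaster argued that the para-methoxyphenyl group on C7 should conjugate with the forming double bond at C6-C7. The chlorine on C5 should likewise help the developing diene through weak conjugation and polarization. Both substituents should lower the barrier relative to the unsubstituted ring. The forecaster reasoned that the bonds would still have to stretch before the new pi bonds could compensate. The forecaster inferred a barrier from these considerations, and it judged that the transition state would be central.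

The carbon-carbon bond comes up for inspection in the calculation. The path opens with C6-C3 at 1.52 Å at the reactant end of the path and arrives at C6-C3 at 1.70 Å at the transition state. The forecast of 2.05 Å for C6-C3 was 0.35 Å too long. For the carbon-oxygen bond, the path runs from C8-O9 at 1.42 Å at the reactant end of the path to C8-O9 at 2.26 Å at the transition state. The forecast of 2.25 Å for C8-O9 was 0.01 Å too short, which counts as a hit.

By bond order is meant the Wiberg bond order in the IAO basis, by charge the IAO charge, at B3LYP-D3(BJ)/def2-SVP. How far has each bond travelled by then? The two breaking bonds stand at a bond order of 0.69 for C6-C3 at the transition state and a bond order of 0.25 for C8-O9. The bonds on their way to double bonds show a bond order of 1.20 for C6-C7, a bond order of 1.53 for C5-C8 and a bond order of 1.50 for O9-C3. The bond between the two substituted carbons shows a bond order of 1.30 for C7-C5. C6-C3 has covered 28% of the way to its product bond order, while C8-O9 has covered 73% of the way to its product bond order. The optimised structure has a synchronicity of 0.56 at the transition state. On average the two breaking bonds stand at 51% of their change in bond order at the transition state. The blind forecast that the transition state would be central holds: the transition state is central.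

Energy comes next. Energies are given in electronic energy at ωB97M-V/def2-TZVP//B3LYP-D3(BJ)/def2-SVP in the gas phase, unless something else is named, and a barrier is counted from the reactant at its lowest located minimum. The balance of the whole step is a 1.8 kcal/mol reaction energy in electronic energy between the separate, relaxed molecules of the two sides at ωB97M-V/def2-TZVP//B3LYP-D3(BJ)/def2-SVP in the gas phase. Continuum media enter at this point. Going from the gas phase to a conductor-like polarizable continuum model of acetonitrile at B3LYP-D3(BJ)/def2-SVP, in electronic energy, lowers the barrier, counted from the reactant at its lowest located minimum, by 3.0 kcal/mol. In the same way, going from the gas phase to a conductor-like polarizable continuum model of toluene at B3LYP-D3(BJ)/def2-SVP, in electronic energy, lowers the barrier, counted from the reactant at its lowest located minimum, by 1.5 kcal/mol. The last question is the height of the barrier across the methods. With the saddle point and the minima on both sides kept as optimised at B3LYP-D3(BJ)/def2-SVP, the barrier in electronic energy above the reactant at its lowest located minimum in the gas phase comes to 37.5 kcal/mol at B3LYP-D3(BJ)/def2-SVP, 34.6 kcal/mol at B3LYP-D3(BJ)/def2-TZVP, 41.8 kcal/mol at ωB97X-D/6-311+G(d,p), 46.1 kcal/mol at ωB97X-D/def2-SVP and 44.0 kcal/mol at ωB97M-V/def2-TZVP. The blind forecast of 38.0 kcal/mol for the barrier in electronic energy above the reactant at its lowest located minimum at ωB97M-V/def2-TZVP//B3LYP-D3(BJ)/def2-SVP in the gas phase was 6.0 kcal/mol too low.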